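What sits on the reacting atoms? The drawing answers that before any energy enters: `COC[NH2+:7][BH3-:6].C/[N:3]=[CH:4]/C1CC1>>COC[NH:7][BH2:6].C[NH:3][CH2:4]C1CC1`. On the left, N7 carries the methoxymethyl group, H7 and B6, and it bears a formal positive charge. B6 carries H6 and two further hydrogens, and it bears a formal negative charge. In the partner, N3 carries a methyl group, and C4 carries one hydrogen and a ring of three carbon atoms. N3 and C4 are joined by a double bond as drawn.

As drawn, from left to right, this step is a transfer of two hydrogens from an amine borane to an imine.

What has to change on the way across? Two bonds form and two break. H7-N7 breaks and B6-H6 breaks, while H7-N3 forms and H6-C4 forms. C4-N3 drops to a single bond.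

The drawing stops there. How high does the saddle point stand above the separated molecules? And how much does that number differ from one level to the next? The saddle point and the minima on both sides were optimised at B3LYP-D3(BJ)/def2-SVP, and every other level is a single point on those geometries. The level is B3LYP-D3(BJ)/def2-SVP in the gas phase, the energies are given in electronic energy and a barrier is counted from the separated molecules, unless something else is named.

What does the geometry's own level give? The calculation arrives at a barrier of 7.5 kcal/mol above the separated molecules, in electronic energy at B3LYP-D3(BJ)/def2-SVP in the gas phase. A single point on the same saddle point returns a barrier of 9.5 kcal/mol above the separated molecules, in electronic energy at PBE0-D3(BJ)/def2-TZVP//B3LYP-D3(BJ)/def2-SVP in the gas phase. The remaining level, applied to those structures, yields a barrier of 12.5 kcal/mol above the separated molecules, in electronic energy at ωB97X-D/6-311+G(d,p)//B3LYP-D3(BJ)/def2-SVP in the gas phase.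

Now the two ends of the step: what separates the left side from the right? The geometry's own level reports a reaction energy that comes to -24.7 kcal/mol between the separate, relaxed molecules of the two sides, in electronic energy at B3LYP-D3(BJ)/def2-SVP in the gas phase. The next single point brings a reaction energy that comes to -23.8 kcal/mol between the separate, relaxed molecules of the two sides, in electronic energy at PBE0-D3(BJ)/def2-TZVP//B3LYP-D3(BJ)/def2-SVP in the gas phase. The remaining one comes out with a reaction energy that comes to -26.5 kcal/mol between the separate, relaxed molecules of the two sides, in electronic energy at ωB97X-D/6-311+G(d,p)//B3LYP-D3(BJ)/def2-SVP in the gas phase.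

Back to the barrier, then: what is the size and the sign of each gap, once every number is set against the level of the geometry? With B3LYP-D3(BJ)/def2-SVP as the reference, PBE0-D3(BJ)/def2-TZVP//B3LYP-D3(BJ)/def2-SVP gives a barrier, counted from the separated molecules, that is 2.0 kcal/mol higher, in electronic energy in the gas phase. And for the remaining level, with B3LYP-D3(BJ)/def2-SVP as the reference, ωB97X-D/6-311+G(d,p)//B3LYP-D3(BJ)/def2-SVP gives a barrier, counted from the separated molecules, that is 5.0 kcal/mol higher, in electronic energy in the gas phase.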